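Groups on the reacting atoms, straight off the drawing: `C[C:1](F)=[C:7]=O.CC(C)[CH:2]=[O:5]>>CC(C)[C@@H:2]1[C@@:1](C)(F)[C:7](=O)[O:5]1`. As drawn, from left to right, this step is a [2+2] cycloaddition of a ketene with a carbonyl compound to a beta-lactone.

The ketene is `C[C:1](F)=[C:7]=O`. C1, its substituted end, carries a methyl group and a fluorine and is double-bonded to C7. C7 carries C1 and a terminal oxygen and nothing else. That oxygen has no label; its double bond to C7 stands on both sides of the arrow.

The aldehyde is `CC(C)[CH:2]=[O:5]`. C2 is the carbonyl carbon, with one hydrogen and an isopropyl group on it. O5 is its oxygen, with nothing attached beyond C2. The branching carbon of the isopropyl group is bonded directly to C2, and its two methyl groups hang from that branching carbon.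

Four bonds change. C1-C2 forms, joining the substituted ketene carbon to the aldehyde carbon. C7-O5 forms, joining the middle ketene carbon to the aldehyde oxygen. C1-C7 drops to a single bond, and C2-O5 drops to a single bond. Two bonds form here and nothing breaks outright.

What is new in `CC(C)[C@@H:2]1[C@@:1](C)(F)[C:7](=O)[O:5]1` is a four-membered ring of C1, C2, O5 and C7. C1 now bears its methyl group and fluorine beside two ring bonds, C2 its hydrogen and isopropyl group, and C7 its carbonyl oxygen outside the ring. C1 and C2 are both drawn as stereocentres with a defined configuration.

Both barriers are electronic energies in the gas phase, counted from the separated molecules, on geometries from B3LYP-D3(BJ)/def2-SVP. 20.5 kcal/mol at M06-2X/def2-TZVP, 20.6 kcal/mol at ωB97M-V/def2-TZVP: this step's barrier moves by +0.1 kcal/mol between the two. For that change the class's median is -0.9 kcal/mol over 357 steps computed alike; eight of ten lie between -1.3 kcal/mol and 0.0 kcal/mol; this step lies over the upper end of that span. A next step of this class computed alike: its barrier at M06-2X/def2-TZVP plus the class's median, give or take 0.9 kcal/mol, is what to expect at ωB97M-V/def2-TZVP: it held in eight of ten or more of these steps. For this step the sum is 19.6 kcal/mol and the barrier at ωB97M-V/def2-TZVP 20.6 kcal/mol: 1.0 kcal/mol apart, outside the allowance.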